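The question is which bonds change in `CC(=O)[C:8]#[N+:5][S-:4].FC(F)(F)Oc1ccc([C:9]#[N:7])cc1>>CC(=O)[c:8]1[n:5][s:4][c:9](-c2ccc(OC(F)(F)F)cc2)[n:7]1`, what barrier this step has, and what margin to keep on the barrier of a further reaction of its class.

As drawn, from left to right, this step is a 1,3-dipolar cycloaddition of a nitrile sulfide to a nitrile.

Two bonds have to be made, C8-N7 and S4-C9, and no bond breaks outright. Two further bonds change in order: C8-N5 drops to a double bond, and N7-C9 drops to a double bond.

The nitrile sulfide is a chain of three atoms, C8, N5 and S4. C8 is triply bonded to N5, which carries a formal positive charge. S4 is singly bonded to N5 and carries a formal negative charge. C8 bears an acetyl group, joined through its carbonyl carbon, and S4 bears nothing beyond N5. The two ends of the chain are therefore C8 and S4.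

The nitrile is a benzene ring with two substituents para to each other: a cyano group and a trifluoromethoxy group, the latter attached through its oxygen. C9 is the cyano carbon, bonded to the benzene ring and triply bonded to N7. N7 is the terminal atom of the cyano group and bears nothing else.

The pairing as drawn joins the carbon end of the chain to the cyano nitrogen and the sulfur end to the cyano carbon.

The product is a neutral thiadiazole, with both formal charges gone. Its five-membered ring is the new feature. The ring runs S4, N5, C8, N7, C9, and S4-C9 closes it. C8 now bears the acetyl group as its one substituent, and C9 bears the benzene ring with its para trifluoromethoxy group.

B3LYP-D3(BJ)/def2-SVP for energies, geometries and harmonic frequencies alike, ideal gases at 298.15 K and 1 atm each; in this class two molecules meet at the saddle point, and barriers count from the separated molecules. Added here are the changes in zero-point energy and thermal enthalpy and the entropy term, which is minus the temperature times the change in entropy. The barrier goes from 2.6 kcal/mol in electronic energy to 17.3 kcal/mol in free energy: by +14.7 kcal/mol. Two molecules become one unit at the saddle point, so free motion turns into vibration: the entropy term alone comes to +14.3 kcal/mol. Over 30 counted reactions of the class: a median of +12.6 kcal/mol, +11.7 kcal/mol to +13.9 kcal/mol for four in five; here it lies over that range. For a further reaction of the class: its electronic barrier plus 12.6 kcal/mol, margin 1.3 kcal/mol: enough in at least four of five counted reactions. Here: 2.6 kcal/mol plus 12.6 kcal/mol makes 15.2 kcal/mol, against 17.3 kcal/mol computed: 2.1 kcal/mol apart, outside the margin.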